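The 4-pyridyl member of this pair is drawn as `CO[B:5](OC)[C@H:6]1[CH:9]=[CH:8][CH:4]=[C:7]1c1ccncc1>>CO[B:5](OC)[C@@H:9]1[CH:6]=[C:7](c2ccncc2)[CH:4]=[CH:8]1`. Boron B5, which bears two methoxy groups, sits on C6 of a cyclopentadiene ring, and the ring neighbours of C6 are C7 and C9. The reactant has its ring double bonds at C9-C8 and C4-C7. In the product B5 sits on C9: the B5-C9 bond forms and the B5-C6 bond breaks. C6-C7 rises to a double bond, as does C8-C4, while C9-C8 and C4-C7 each drop to a single bond.

The second member, `CO[B:5](OC)[C@@H:6]1[CH:9]=[CH:8][CH:4]=[C:7]1C`, differs in one group: a methyl group stands on C7 in the place of the 4-pyridyl group. Neither group sits on an atom that gains or loses a bond to boron. Each sits next to C6, the atom that gives up B5.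

The forecaster pictured a bridged transition state in which the ring would approach a delocalised, anion-like arrangement. The forecaster thought that a methyl group on C7 would do little for such a ring. The forecaster reasoned that a 4-pyridyl group would conjugate with that ring and pull density out of it. The forecaster argued that this conjugation would be strongest at the transition state, so the 4-pyridyl member should have the lower barrier. The forecaster expected the aryl group to stabilise the reactant somewhat, and that would cancel part of its benefit.

Unless something else is named, an energy here is an electronic energy at ωB97M-V/def2-TZVP on geometries from B3LYP-D3(BJ)/def2-SVP in the gas phase and a barrier is counted from the reactant at its lowest located minimum. Concerning the two barriers, the blind forecast that the 4-pyridyl member would have the lower barrier holds: the barrier in electronic energy above the reactant at its lowest located minimum at ωB97M-V/def2-TZVP//B3LYP-D3(BJ)/def2-SVP in the gas phase for the 4-pyridyl member, 14.4 kcal/mol, is lower than that for the methyl member, 15.8 kcal/mol. For the size of the separation, the blind forecast of 1.5 kcal/mol for the gap by which the 4-pyridyl member would lie below the other, both barriers taken in electronic energy above the reactant at its lowest located minimum at ωB97M-V/def2-TZVP//B3LYP-D3(BJ)/def2-SVP in the gas phase, came out 0.1 kcal/mol too large, which counts as a hit. Set side by side in the calculation, the barrier in electronic energy above the reactant at its lowest located minimum at ωB97M-V/def2-TZVP//B3LYP-D3(BJ)/def2-SVP in the gas phase of the methyl member lies 1.4 kcal/mol above that of the 4-pyridyl member.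

Now the two transition states. Here the bond orders are of Wiberg's kind, in the IAO basis, at B3LYP-D3(BJ)/def2-SVP. B5-C6 is the bond on the atom beside the changed group, and B5-C9 is the bond that forms at the other ring neighbour of C6. Across the pair, the two members are about the same in the mean share of their change in bond order that the two forming and breaking bonds have made, the share of its change in bond order that B5-C9 has made, the share of its change in bond order that B5-C6 has made and the synchronicity, all at the transition state. As for the position on the path, the transition state is central in both members.

The products are `CO[B:5](OC)[C@H:9]1[CH:8]=[CH:4][C:7](c2ccncc2)=[CH:6]1` for the 4-pyridyl member and `CO[B:5](OC)[C@@H:9]1[CH:8]=[CH:4][C:7](C)=[CH:6]1` for the methyl member, and in each the group on C7 still stands on a double bond. For these end points, the reaction energy in electronic energy between the reactant and the product, each at its lowest located minimum at ωB97M-V/def2-TZVP//B3LYP-D3(BJ)/def2-SVP in the gas phase for the 4-pyridyl member, 2.4 kcal/mol, is higher than that for the methyl member, 0.5 kcal/mol. From the energies of the geometry optimisations themselves, the barrier in electronic energy above the reactant at its lowest located minimum at B3LYP-D3(BJ)/def2-SVP in the gas phase for the 4-pyridyl member, 14.8 kcal/mol, is lower than that for the methyl member, 15.9 kcal/mol.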